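Student: Which bonds change when this ylide meets acetylene, and how high is the barrier of that step?

Tutor: Let us begin with the groups on the reacting atoms, in the reaction as drawn: `C/[N+:5]([CH2-:4])=[CH:1]\C#N.[CH:7]#[CH:9]>>C[N:5]1[CH2:4][CH:9]=[CH:7][C@H:1]1C#N`. As drawn, from left to right, this step is a 1,3-dipolar cycloaddition of an azomethine ylide to an alkyne. Take the ylide on its own, `C/[N+:5]([CH2-:4])=[CH:1]\C#N`. Its three-atom stretch runs from C4 through N5 to C1. C4 is a methylene end, with two hydrogens and a formal negative charge. N5, in the middle, carries the formal positive charge and a methyl group. C1 bears one hydrogen and the cyano group, and it is joined to N5 by the drawn double bond. The partner, `[CH:7]#[CH:9]`, is acetylene: C7 and C9 each bear one hydrogen and share a triple bond, with nothing else on either carbon.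

Now pair the ends. The labels join C1 to C7 and C4 to C9. Two new bonds form, C1-C7 and C4-C9, and each links a carbon of the ylide to a carbon of the alkyne. C7-C9 drops to a double bond. The drawn carbon-nitrogen double bond of the ylide becomes a single bond in the product, and C4-N5 is drawn single on both sides. The product, `C[N:5]1[CH2:4][CH:9]=[CH:7][C@H:1]1C#N`, is a five-membered ring with nitrogen in it, and the formal charges are gone. In it N5 is a neutral ring nitrogen that keeps its methyl group, C4 is a ring methylene, C7 and C9 each keep one hydrogen on the new ring double bond, and C1 is a stereocentre bearing a hydrogen and the cyano group.

The geometries come from B3LYP-D3(BJ)/def2-SVP; the barriers, electronic energies in the gas phase, count from the complex of the two partners. At B3LYP-D3(BJ)/def2-SVP the saddle point lies 0.3 kcal/mol below the separated molecules and above the complex to which they first bind, 6.5 kcal/mol below them: the barriers here count from that complex. The depth of the complex is no sharp number here: in a double-zeta basis close partners borrow each other's basis functions, and that lowers both the complex and the transition state by a few kcal/mol against the separated molecules. At B3LYP-D3(BJ)/def2-SVP this step's barrier is 6.2 kcal/mol, at ωB97M-V/def2-TZVP 6.7 kcal/mol: a move by +0.5 kcal/mol. That move has a median of +1.1 kcal/mol in its class (137 steps computed alike) and runs from 0.0 kcal/mol to +1.7 kcal/mol in eight of ten: this step lies inside that span. What to allow for on a next step of this class computed alike: 1.1 kcal/mol around the barrier at B3LYP-D3(BJ)/def2-SVP with the class's median added, as in eight of ten or more of these steps. This step's own sum, 7.3 kcal/mol, misses its barrier at ωB97M-V/def2-TZVP by 0.6 kcal/mol: within the allowance; with nothing added the two barriers lie 0.5 kcal/mol apart; this step is one of the 137 steps counted.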